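In `C[C@H:8]1[CH2:1][C:7](c2ccoc2)=[N:5]1>>C/[CH:8]=[N:5]/[C:7](c1ccoc1)=[CH2:1]`, a methyl group sits on C8 and a furan ring sits on C7, while C1 is a methylene carbon and N5 carries no substituent. C1, C7, N5 and C8 make up the ring of the reactant, a ring of four atoms, and the product `[CH2:1]=[C:7](/[N:5]=[CH:8]/C)c1ccoc1` is an open chain. As drawn, from left to right, this step is a four-electron ring opening of a 1-azetine. Comparing the two sides atom by atom gives the bond changes: C1-C8 breaks, C1-C7 rises to a double bond, N5-C8 rises to a double bond and C7-N5 drops to a single bond. The methyl group stands on one end of the breaking bond, and the furan ring stands on C7, the atom shared by C1-C7 and C7-N5.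

Three questions are open. How far has C1-C8 stretched at the saddle point, where do the other three bonds stand there, and which end of the breaking bond takes up electrons? The optimised structures show C1-C8 measuring 1.56 Å at the reactant end of the path and C1-C8 measuring 2.11 Å at the transition state. For the electronic side of the change, charges are IAO charges and bond orders are Wiberg bond orders in the IAO basis, at B3LYP-D3(BJ)/def2-SVP. On this measure, C1-C8 has made 44% of its change in bond order at the transition state, with C1-C8 with a bond order of 0.57. The three other changing bonds appear as C1-C7 with a bond order of 1.30, N5-C8 with a bond order of 1.33 and C7-N5 with a bond order of 1.50. What happens to the charge at the two ends of the breaking bond? The methylene end has a charge of -0.30 e on C1 at the reactant end of the path and a charge of -0.37 e on C1 at the transition state. The carbon bearing the methyl group has a charge of 0.03 e on C8 at the reactant end of the path and a charge of 0.07 e on C8 at the transition state.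

Where does this structure lie between reactant and product? The saddle point is central. Is any intermediate met along the way? In the calculation, the path has a single stage.

How high is the climb to the saddle point, and where does the step end? For the energies, the level is ωB97M-V/def2-TZVP//B3LYP-D3(BJ)/def2-SVP in the gas phase and the energies are given in free energy (low modes after Grimme, 1 M), unless something else is named; a barrier is counted from the minimum at the reactant end of the path. The ring opening has a barrier in free energy (low modes after Grimme, 1 M) above the minimum at the reactant end of the path at ωB97M-V/def2-TZVP//B3LYP-D3(BJ)/def2-SVP in the gas phase that comes to 31.9 kcal/mol. The step ends with a reaction energy of -4.3 kcal/mol in free energy (low modes after Grimme, 1 M) between the minima at the two ends of the path at ωB97M-V/def2-TZVP//B3LYP-D3(BJ)/def2-SVP in the gas phase.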